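Two bonds have to break in `CC(=O)c1cccc([C:10]2=[CH:5][C:8](=[O:7])[C:6](=[O:2])[O:4]2)c1>>CC(=O)c1cccc([C:10]([CH:5]=[C:8]=[O:7])=[O:4])c1.[C-:6]#[O+:2]`: O4-C6 and C6-C8. No new bond forms between atoms that stand apart in the reactant, so everything else in the step is a change of bond order among atoms already joined. The reactant `CC(=O)c1cccc([C:10]2=[CH:5][C:8](=[O:7])[C:6](=[O:2])[O:4]2)c1` has a five-membered ring made of O4, C6, C8, C5 and C10. C5 and C10 share the ring double bond, C8 bears the carbonyl oxygen O7, C6 bears the carbonyl oxygen O2, and O4 bridges C6 and C10. C10 also carries the aryl ring, whose acetyl group stands meta to that bond; this ring and this group are drawn unchanged on both sides. Both bonds that break end at C6, so C6 leaves the ring with O2 attached, and the ring opens into a chain. What remains runs O4, C10, C5, C8, O7, with the hydrogen still on C5. O4 is left with one neighbour, and O4-C10 rises to a double bond. C10 is then a ketone carbon bearing the aryl ring. C5-C10 drops to a single bond, and C5-C8 rises to a double bond. C8 is left with C5 and O7 as neighbours, joined to O7 by the double bond drawn on both sides, so C8 ends with two double bonds, the ketene unit of `CC(=O)c1cccc(C(=O)C=C=O)c1`. The departing pair of atoms is `[C-:6]#[O+:2]`, carbon monoxide: C6-O2 rises to a triple bond, with a formal negative charge on C6 and a formal positive charge on O2. One ring thus gives two molecules, and each atom of the ring stays in one of them.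

Each number in a solvent rests on single points at the gas-phase geometries, in electronic energy at B3LYP-D3(BJ)/def2-SVP, and is set against the gas phase; the barrier is counted from the minimum at the reactant end of the path; up to 0.5 kcal/mol counts as about the same. The calculation finds a barrier of 27.7 kcal/mol in the gas phase for this ring opening. In acetonitrile the conductor-like model raises the barrier by 3.6 kcal/mol and SMD raises it by 4.8 kcal/mol. In toluene the conductor-like model raises the barrier by 1.9 kcal/mol and SMD raises it by 3.0 kcal/mol. In the conductor-like model the barrier comes out 1.7 kcal/mol higher in acetonitrile than in toluene. The charges are IAO charges. The labelled atoms are O4, C5, C6, C8 and C10 of the reactant's ring, with O2 on C6 and O7 on C8; at them O4-C6 and C6-C8 break, while O4-C10, C6-O2, C5-C8 and C5-C10 change their bond order, and C8-O7, drawn double on both sides, changes only in its computed order. The labelled atoms bear about as much charge, whatever its sign, at the transition state as at the reactant end of the path. Of every 100 steps computed alike whose labelled atoms bear about as much charge, signs aside, at the transition state, acetonitrile in the conductor-like model lowers the barrier in 46, leaves it about the same in 36 and raises it in 18: this step is one of the 18 with the higher barrier; in SMD acetonitrile raises this step's barrier.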